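What could the forecaster see, and what was hidden from it? It could see the drawn structures, `[H]/N=C1\OC[C@@H:7]1[OH:8]` going to `[H][H]` and `[H]/N=C1\OC[C:7]1=[O:8]`, and the list of bonds that change. Every energy, every distance and every bond order was hidden. The drawing itself says this much: C7 carries both H7 and the hydroxyl oxygen O8, and O8 carries H8. C7-H7 breaks, O8-H8 breaks, H8-H7 forms, and O8-C7 rises to a double bond. The four atoms C7, O8, H8 and H7 must therefore close a ring of four atoms at the saddle point.

What did the forecaster make of this? The forecaster reasoned that two sigma bonds would have to be given up for one new sigma bond and one pi bond. It reasoned that the four-membered arrangement would force the two hydrogens close with poor overlap, so the barrier should lie in the usual range for this kind of elimination. The forecaster thought that conjugation of the new carbonyl with the neighbouring imine would not shift that barrier. The forecaster judged the alcohol to be the more stable side, so the transition state should lean toward the products. It pictured an oxygen-hydrogen bond stretched beyond its normal length, and it pictured a hydrogen-hydrogen contact still longer than in the free molecule.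

What has to be known before any of this can be weighed? The geometry comes before the energy. The starting minimum has C7-H7 measuring 1.11 Å at the reactant end of the path and O8-H8 measuring 0.97 Å. The calculation then gives, for the four-atom ring, H8-H7 at 1.02 Å and C7-H7 at 1.48 Å and O8-H8 at 1.38 Å at the transition state. At the far side the calculation finds H8-H7 measuring 0.76 Å at the product end of the path.

Distances alone do not tell how far each bond has changed. A convention is needed here: charges are IAO charges and bond orders are Wiberg bond orders in the IAO basis, at B3LYP-D3(BJ)/def2-SVP. By that count, O8-H8 has made 79% of its change in bond order at the transition state, and C7-H7 has made 59% of its change in bond order. For the new bond, H8-H7 has made 26% of its change in bond order. What is the position of the saddle point as a whole? The calculation says that on average the three forming and breaking bonds stand at 54% of their change in bond order, and it gives a synchronicity of 0.74 at the transition state. On the course of the reaction, the path runs in one stage.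

Which motion carries the molecule over the top? The saddle point has a single imaginary frequency of 2275i cm-1. Within that mode, of the stretching of the three forming and breaking bonds in the imaginary mode, H8-H7 makes up 44%, and of the stretching of the three forming and breaking bonds in the imaginary mode, O8-H8 makes up 44%.

How high is the climb? The convention for energies: barriers are counted from the minimum at the reactant end of the path; unless something else is named they are given in electronic energy, in the gas phase, at ωB97M-V/def2-TZVP//B3LYP-D3(BJ)/def2-SVP. The calculation gives a barrier of 95.6 kcal/mol in electronic energy above the minimum at the reactant end of the path at ωB97M-V/def2-TZVP//B3LYP-D3(BJ)/def2-SVP in the gas phase.

Now the items, one at a time. On the height: the blind forecast of 80.0 kcal/mol for the barrier in electronic energy above the minimum at the reactant end of the path at ωB97M-V/def2-TZVP//B3LYP-D3(BJ)/def2-SVP in the gas phase came out 15.6 kcal/mol too low. On the new bond between the hydrogens: the blind forecast of 1.00 Å for H8-H7 at the transition state came out 0.02 Å too short, which counts as a hit. On the hydroxyl bond: the forecast of 1.25 Å for O8-H8 came out 0.13 Å too short, which counts as a hit. On where the saddle point lies along the path: the blind forecast that the transition state would be late does not hold: the saddle point is central.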